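`O=c1o[cH:3][cH:8][cH:9][c:6]1F.CS[C:1]#[CH:4]>>CS[C:1]1=[CH:4][C@H:3]2OC(=O)[C@:6]1(F)[CH:9]=[CH:8]2`

`O=c1o[cH:3][cH:8][cH:9][c:6]1F.[CH:1]#[CH:4]>>O=C1O[C@H:3]2[CH:8]=[CH:9][C@:6]1(F)[CH:1]=[CH:4]2`

The two reactions drawn here belong to one class: read from left to right, each is a Diels-Alder reaction of a 2-pyrone with an alkyne.

Same in both: the ring partner is a six-membered pyrone made of the ring oxygen, the carbonyl carbon and the four carbons C3, C8, C9 and C6. C3 is joined to the ring oxygen and carries a hydrogen. C6 is joined to the carbonyl carbon and carries the fluorine. The alkyne carbons C1 and C4 add across the ring, to C6 and C3. Two bonds form, C6-C1 and C3-C4, and nothing breaks as drawn. Inside the old ring, C8-C3 and C6-C9 each drop to a single bond, and C9-C8 rises to a double bond. The triple bond C1-C4 ends up as a double bond.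

The one group that changes is on C1. In the methylthio member, C1 carries a methylthio group attached through sulfur. In the hydrogen member, C1 carries a hydrogen and the partner is acetylene. The varied group therefore sits directly on a reacting atom, the one that gains the bond to C6. Each product is a bridged bicyclic lactone with C3 and C6 as bridgeheads, linked by three two-atom bridges: the ring oxygen with the carbonyl carbon, C8 with C9, and C4 with C1.

The zero of both barriers is the separated molecules; no lower barrier is named where the two lie within 1.0 kcal/mol; the level and the medium stay the same throughout: B3LYP-D3(BJ)/def2-SVP, in the gas phase; no structure is optimised anew for the other kind of energy: geometries and harmonic frequencies are those of B3LYP-D3(BJ)/def2-SVP; for the free energies every molecule counts as an ideal gas at 1 atm and 298.15 K; the free energy, unlike the electronic energy, counts that two separate molecules give up free motion to reach one saddle point.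

In electronic energy one finds a barrier of 14.4 kcal/mol for the methylthio member and of 17.4 kcal/mol for the hydrogen member; the methylthio member's is the lower by 3.0 kcal/mol.

The barriers in free energy are 28.4 kcal/mol for the methylthio member and 28.9 kcal/mol for the hydrogen member; the gap, 0.5 kcal/mol, is too close to call.

The barriers move by +14.0 kcal/mol for the methylthio member and by +11.5 kcal/mol for the hydrogen member between electronic energy and free energy; the gap between the two, counted as the hydrogen member's barrier less the methylthio member's, changes from +3.0 kcal/mol to +0.5 kcal/mol, by 2.5 kcal/mol.

Taking the counted pairs of the class together, 533 pairs of 315 reactions, by size, the median move is 13.3 kcal/mol for a barrier and 0.6 kcal/mol for a gap, and eight gaps of ten move by 1.9 kcal/mol or less; where the gap is called in electronic energy, in 344 pairs, the order holds in free energy in 265, turns in 4 and is too close to call in 75; the count takes in this pair too.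

Should a further pair of this class come up, the gap in electronic energy carries over to free energy as it is, within 1.9 kcal/mol in eight cases of ten; against a gap's 0.6 kcal/mol, a barrier's own median move is 13.3 kcal/mol: twice as much or more; these numbers leave aside how near the harmonic treatment comes to the truth.

With 2.5 kcal/mol, the move of this pair's gap lies beyond the allowance of 1.9 kcal/mol; the order of the two is called in electronic energy and too close to call in free energy.

How often such an estimate holds was counted on some computed cases of the class; for further cases it may hold less often.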